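`[F:5][C:7][F:8].CC(C)(c1cccc(F)c1)[C:9]#[CH:3]>>CC(C)(c1cccc(F)c1)[C:9]1=[CH:3][C@@:7]1([F:5])[F:8]`

`[F:5][C:7][F:8].CC(C)(c1ccc([N+](=O)[O-])cc1)[C:9]#[CH:3]>>CC(C)(c1ccc([N+](=O)[O-])cc1)[C:9]1=[CH:3][C@@:7]1([F:5])[F:8]`

Each of the two reactions drawn here, read from left to right, is an addition of a singlet carbene to an alkyne (a cyclopropene forms).

What stays the same in the 3-fluorophenyl member and the 4-nitrophenyl member is the reacting core. The carbene in each is difluorocarbene, whose carbon C7 carries F5 and F8. Its partner in each is a terminal alkyne, with a triple bond between C3, which bears the hydrogen, and C9. C9 is bonded to a quaternary carbon that also holds two methyl groups and a benzene ring. In both members two bonds form, C7-C3 and C7-C9, and no bond is drawn as breaking. C3-C9, a triple bond in the alkyne, is drawn as a double bond in the product.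

Each product is a cyclopropene, its three-membered ring drawn with two fluorine atoms on its saturated carbon. That saturated carbon is C7, and the ring double bond is C3-C9.

The one change between the members lies in the substituted benzene ring. This ring sits on no reacting atom: the quaternary carbon stands next to C9, and the ring is attached one atom beyond it. The 3-fluorophenyl member has a fluorine atom on the ring, meta to the ring carbon attached to the quaternary carbon. The 4-nitrophenyl member has a nitro group para to that ring carbon. The ring and its substituent keep all their bonds as drawn.

No lower barrier is named where the two lie within 1.0 kcal/mol; every barrier below is an electronic energy in the gas phase; no structure is optimised anew for either level: the geometries are those of B3LYP-D3(BJ)/def2-SVP; the zero of both barriers is the separated molecules.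

The 3-fluorophenyl member's barrier stands at 10.1 kcal/mol and the 4-nitrophenyl member's at 9.1 kcal/mol at B3LYP/def2-SVP; the gap, 1.0 kcal/mol, is too close to call.

For the 3-fluorophenyl member the barrier at B3LYP-D3(BJ)/def2-SVP is 5.7 kcal/mol, for the 4-nitrophenyl member it is 4.1 kcal/mol; between the two lies a gap of 1.6 kcal/mol, the 4-nitrophenyl member being the lower.

Between B3LYP/def2-SVP and B3LYP-D3(BJ)/def2-SVP the two barriers move by -4.4 kcal/mol (the 3-fluorophenyl member) and -5.0 kcal/mol (the 4-nitrophenyl member); the gap between the two, counted as the 4-nitrophenyl member's barrier less the 3-fluorophenyl member's, changes from -1.0 kcal/mol to -1.6 kcal/mol, by 0.6 kcal/mol.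

Among 44 counted pairs that 32 reactions of the class form, a single barrier moves by a median of 4.4 kcal/mol, the gap of a pair by a median of 0.5 kcal/mol, signs left aside; eight of ten gaps keep within 0.8 kcal/mol; 12 of the pairs have a gap that is called at B3LYP/def2-SVP: at B3LYP-D3(BJ)/def2-SVP the order is kept in 10 of these, turned round in none and too close to call in 2; the count holds this pair too.

For a further pair of this class, take the gap at B3LYP/def2-SVP as the estimate of the gap at B3LYP-D3(BJ)/def2-SVP, usually to within 0.8 kcal/mol; a single barrier is another matter: its median move, 4.4 kcal/mol, is at least twice the gap's, 0.5 kcal/mol; what is counted is how the change of level carries through a pair, not the error of either level.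

With 0.6 kcal/mol, the move of this pair's gap lies within the 0.8 kcal/mol that eight of ten keep; too close to call at B3LYP/def2-SVP, the pair's order is called at B3LYP-D3(BJ)/def2-SVP: the 4-nitrophenyl member has the lower barrier.

How often such an estimate holds was counted on some computed cases of the class; for further cases it may hold less often.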